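Start with the drawing, and read off which groups sit on or next to the reacting atoms: `[H]/N=[C:2](\C)[N:1](O)/[C:3](N)=[N:4]/[H]>>[H]/N=[C:2](\C)[NH:4]/[C:3](N)=[N:1]/O`. A carbon-nitrogen bond forms, a carbon-nitrogen bond breaks, a carbon-nitrogen single bond becomes a double bond and a carbon-nitrogen double bond becomes a single bond: this pattern the step shares with the other members of its class, steps that start from one molecule, all from a public data set, all recomputed at one level. Of a structure only the changing bonds, and which of them have an atom in common, decide on membership; 9 non-hydrogen atoms is the largest member's size.

What sits on N1 in the reactant? A hydroxy group, and single bonds to two carbons, C2 and C3. Now look at C2: it bears a methyl group and a double bond to an imine nitrogen that carries one hydrogen. And the other neighbour of N1? C3 bears an amino group and a double bond to N4, and N4 carries one hydrogen of its own. You will find no ring anywhere in this drawing: the molecule is an open chain. Which bonds must change to reach the product? C2-N4 forms and N1-C2 breaks. N1-C3 rises to a double bond, and C3-N4 drops to a single bond. Which atoms make up the ring at the saddle point? N1, C2, N4 and C3, a ring of four atoms. And what does each nitrogen bear in the product? N4 bears C2, C3 and its hydrogen, and N1 bears C3 and the hydroxy group.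

B3LYP-D3(BJ)/def2-SVP, gas phase, for energies, geometries and harmonic frequencies alike; in this class one molecule passes through the saddle point, and both barriers count from the minimum at the reactant end of the path. A barrier with zero-point energy is the electronic barrier plus the change in the energy that vibrations retain at absolute zero. A correction of -2.0 kcal/mol leads from this step's barrier of 53.4 kcal/mol in electronic energy to 51.4 kcal/mol with zero-point energy. Counted over 76 of the class's steps, the correction has a median of -2.2 kcal/mol; the middle four fifths reach from -3.1 kcal/mol to -1.5 kcal/mol; the step told here lies inside that range. An estimate for a further step of the class: its electronic barrier with 2.2 kcal/mol taken off, give or take 0.9 kcal/mol; at least four counted steps in five bear that out. What the median correction gives here, 51.2 kcal/mol, misses the computed 51.4 kcal/mol by 0.2 kcal/mol: inside the margin.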